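`C[C:9]1=[CH:5][C@@H:3](C2OCCO2)[O:8]1`

I read the drawing. A methyl group sits on C9, a dioxolane ring and one hydrogen sit on C3, one hydrogen sits on C5, and O8 links C3 to C9. Here is the step as drawn: `C[C:9]1=[CH:5][C@@H:3](C2OCCO2)[O:8]1>>C[C:9](/[CH:5]=[CH:3]/C1OCCO1)=[O:8]`. The ring that opens has four atoms: three carbons and one oxygen. O8-C3 breaks. O8-C9 rises to a double bond. C5-C3 rises to a double bond. C9-C5 drops to a single bond. The methyl group and the dioxolane ring are carried along, and I now have a ketone on one end of the chain. The step drawn here, read from left to right, is a four-electron ring opening of a 2H-oxete.

Now my questions. How high is the barrier? Which number do I call the barrier? How far does that number move with the kind of energy? How far with the level of theory? And with a solvent around the molecule?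

I fix my starting point: what follows is electronic energy at ωB97M-V/def2-TZVP on geometries from B3LYP-D3(BJ)/def2-SVP in the gas phase wherever nothing else is named, with each barrier counted from the reactant at its lowest located minimum. My first number is a 28.3 kcal/mol barrier in electronic energy above the reactant at its lowest located minimum at ωB97M-V/def2-TZVP//B3LYP-D3(BJ)/def2-SVP in the gas phase.

I go on to the next kind of energy, with the zero-point term. I write down a 26.4 kcal/mol barrier in electronic energy with zero-point energy above the reactant at its lowest located minimum at ωB97M-V/def2-TZVP//B3LYP-D3(BJ)/def2-SVP in the gas phase. Enthalpy is next, and I note a 26.5 kcal/mol barrier in enthalpy above the reactant at its lowest located minimum at ωB97M-V/def2-TZVP//B3LYP-D3(BJ)/def2-SVP in the gas phase.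

The free energy of activation is the free-energy difference between the saddle point and the reactant, the quantity that enters the rate of a step in transition-state theory. With harmonic modes, I have a 26.2 kcal/mol barrier in free energy (harmonic, 1 atm) above the reactant at its lowest located minimum at ωB97M-V/def2-TZVP//B3LYP-D3(BJ)/def2-SVP in the gas phase. The treatment of low modes is my next choice, and it brings a 26.3 kcal/mol barrier in free energy (low modes after Grimme, 1 atm) above the reactant at its lowest located minimum at ωB97M-V/def2-TZVP//B3LYP-D3(BJ)/def2-SVP in the gas phase. Then the standard state. The harmonic treatment gives a 26.2 kcal/mol barrier in free energy (harmonic, 1 M) above the reactant at its lowest located minimum at ωB97M-V/def2-TZVP//B3LYP-D3(BJ)/def2-SVP in the gas phase. The low-mode treatment gives a 26.3 kcal/mol barrier in free energy (low modes after Grimme, 1 M) above the reactant at its lowest located minimum at ωB97M-V/def2-TZVP//B3LYP-D3(BJ)/def2-SVP in the gas phase.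

I go back to electronic energy, hold the geometries and change the level. Keeping the structures of the saddle point and of the minima on both sides as B3LYP-D3(BJ)/def2-SVP gave them, the barrier in electronic energy above the reactant at its lowest located minimum in the gas phase is 25.8 kcal/mol at B3LYP-D3(BJ)/def2-SVP, 25.3 kcal/mol at B3LYP/6-31G(d), 25.0 kcal/mol at B3LYP-D3(BJ)/6-31G(d), 23.4 kcal/mol at B3LYP-D3(BJ)/def2-TZVP and 28.3 kcal/mol at ωB97M-V/def2-TZVP. I take the shifts in turn. For the first, set against B3LYP-D3(BJ)/def2-SVP, B3LYP/6-31G(d)//B3LYP-D3(BJ)/def2-SVP moves the barrier, counted from the reactant at its lowest located minimum, by 0.5 kcal/mol, which counts as about the same, both in electronic energy in the gas phase. For the second, set against B3LYP-D3(BJ)/def2-SVP, B3LYP-D3(BJ)/6-31G(d)//B3LYP-D3(BJ)/def2-SVP moves the barrier, counted from the reactant at its lowest located minimum, by 0.8 kcal/mol, which counts as about the same, both in electronic energy in the gas phase. For the third, set against B3LYP-D3(BJ)/def2-SVP, B3LYP-D3(BJ)/def2-TZVP//B3LYP-D3(BJ)/def2-SVP lowers the barrier, counted from the reactant at its lowest located minimum, by 2.4 kcal/mol, both in electronic energy in the gas phase.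

Solvent comes last, with two continuum models for each of two solvents. First, going from the gas phase to a conductor-like polarizable continuum model of acetonitrile at B3LYP-D3(BJ)/def2-SVP, in electronic energy, moves the barrier, counted from the reactant at its lowest located minimum, by 0.9 kcal/mol, which counts as about the same. Second, going from the gas phase to the SMD (solvation model based on density) continuum model of acetonitrile at B3LYP-D3(BJ)/def2-SVP, in electronic energy, moves the barrier, counted from the reactant at its lowest located minimum, by 0.7 kcal/mol, which counts as about the same. Third, going from the gas phase to a conductor-like polarizable continuum model of toluene at B3LYP-D3(BJ)/def2-SVP, in electronic energy, moves the barrier, counted from the reactant at its lowest located minimum, by 0.5 kcal/mol, which counts as about the same. Fourth, going from the gas phase to the SMD (solvation model based on density) continuum model of toluene at B3LYP-D3(BJ)/def2-SVP, in electronic energy, moves the barrier, counted from the reactant at its lowest located minimum, by 0.3 kcal/mol, which counts as about the same.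

Now I look at where the step leads. The step shows a -25.9 kcal/mol reaction energy in electronic energy between the minima at the two ends of the path at B3LYP-D3(BJ)/def2-SVP in the gas phase. The step also shows a -22.8 kcal/mol reaction energy in electronic energy between the minima at the two ends of the path at ωB97M-V/def2-TZVP//B3LYP-D3(BJ)/def2-SVP in the gas phase.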